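`Fc1c(F)c(F)c([C:1]#[N+:2][CH-:4][C:3](C2CC2)=[O:7])c(F)c1F`

We start with the left-hand structure. C1 carries the pentafluorophenyl group and is triply bonded to N2, which bears the formal plus charge. N2 is joined to C4, a carbon with one hydrogen and the formal minus charge. Next along the chain stands C3, which carries a cyclopropyl group and a double bond to O7. So the chain runs C1, N2, C4, C3, O7, and its two ends are the atoms that have to meet. On the board the step reads `Fc1c(F)c(F)c([C:1]#[N+:2][CH-:4][C:3](C2CC2)=[O:7])c(F)c1F>>Fc1c(F)c(F)c(-[c:1]2[o:7][c:3](C3CC3)[cH:4][n:2]2)c(F)c1F`. The step drawn here, read from left to right, is a ring closure of a C-acyl nitrile ylide to an oxazole.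

As drawn, C1-O7 forms. C1-N2 drops from a triple to a double bond, C3-O7 drops to a single bond, and C4-C3 rises to a double bond. The oxazole on the right is a ring of five atoms, with the pentafluorophenyl group on one ring carbon and the cyclopropyl group on another. How high is the saddle point on the way there? And how far does that number differ from one level to another?

The saddle point and the minima on both sides are optimised at B3LYP-D3(BJ)/def2-SVP in the gas phase, and every other level on our board is a single point on those structures. Here the level is B3LYP-D3(BJ)/def2-SVP in the gas phase, energies are told in electronic energy and a barrier is measured from the reactant at its lowest located minimum, save where something else is named. For this step the calculation finds a barrier of 2.2 kcal/mol at B3LYP-D3(BJ)/def2-SVP in the gas phase, in electronic energy, above the reactant at its lowest located minimum.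

The first single point gives a barrier of 2.3 kcal/mol at B3LYP-D3(BJ)/def2-TZVP//B3LYP-D3(BJ)/def2-SVP in the gas phase, in electronic energy, above the reactant at its lowest located minimum. Then we write down a barrier of 2.4 kcal/mol at PBE0-D3(BJ)/def2-SVP//B3LYP-D3(BJ)/def2-SVP in the gas phase, in electronic energy, above the reactant at its lowest located minimum. Beside it goes a barrier of 2.3 kcal/mol at PBE0-D3(BJ)/def2-TZVP//B3LYP-D3(BJ)/def2-SVP in the gas phase, in electronic energy, above the reactant at its lowest located minimum. The third functional opens with a barrier of 2.4 kcal/mol at ωB97X-D/6-311+G(d,p)//B3LYP-D3(BJ)/def2-SVP in the gas phase, in electronic energy, above the reactant at its lowest located minimum. The series closes with a barrier of 2.7 kcal/mol at ωB97X-D/def2-TZVP//B3LYP-D3(BJ)/def2-SVP in the gas phase, in electronic energy, above the reactant at its lowest located minimum.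

Now the reaction energies, in the same order. The level of the geometry has a reaction energy of -37.0 kcal/mol at B3LYP-D3(BJ)/def2-SVP in the gas phase, in electronic energy, between the reactant and the product, each at its lowest located minimum. The first single point gives a reaction energy of -34.7 kcal/mol at B3LYP-D3(BJ)/def2-TZVP//B3LYP-D3(BJ)/def2-SVP in the gas phase, in electronic energy, between the reactant and the product, each at its lowest located minimum. Then we write down a reaction energy of -43.1 kcal/mol at PBE0-D3(BJ)/def2-SVP//B3LYP-D3(BJ)/def2-SVP in the gas phase, in electronic energy, between the reactant and the product, each at its lowest located minimum. Beside it goes a reaction energy of -42.0 kcal/mol at PBE0-D3(BJ)/def2-TZVP//B3LYP-D3(BJ)/def2-SVP in the gas phase, in electronic energy, between the reactant and the product, each at its lowest located minimum. The third functional opens with a reaction energy of -41.4 kcal/mol at ωB97X-D/6-311+G(d,p)//B3LYP-D3(BJ)/def2-SVP in the gas phase, in electronic energy, between the reactant and the product, each at its lowest located minimum. The series closes with a reaction energy of -41.7 kcal/mol at ωB97X-D/def2-TZVP//B3LYP-D3(BJ)/def2-SVP in the gas phase, in electronic energy, between the reactant and the product, each at its lowest located minimum.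

Back to the barriers, where we set each single point beside the level of the geometry. We begin at the top of our column. In electronic energy in the gas phase, the change from B3LYP-D3(BJ)/def2-SVP to B3LYP-D3(BJ)/def2-TZVP//B3LYP-D3(BJ)/def2-SVP moves the barrier, counted from the reactant at its lowest located minimum, by 0.1 kcal/mol: the two values count as about the same. On the next line of the board, in electronic energy in the gas phase, the change from B3LYP-D3(BJ)/def2-SVP to PBE0-D3(BJ)/def2-SVP//B3LYP-D3(BJ)/def2-SVP moves the barrier, counted from the reactant at its lowest located minimum, by 0.2 kcal/mol: the two values count as about the same. One line down, in electronic energy in the gas phase, the change from B3LYP-D3(BJ)/def2-SVP to PBE0-D3(BJ)/def2-TZVP//B3LYP-D3(BJ)/def2-SVP moves the barrier, counted from the reactant at its lowest located minimum, by 0.1 kcal/mol: the two values count as about the same. With the third functional, in electronic energy in the gas phase, the change from B3LYP-D3(BJ)/def2-SVP to ωB97X-D/6-311+G(d,p)//B3LYP-D3(BJ)/def2-SVP moves the barrier, counted from the reactant at its lowest located minimum, by 0.2 kcal/mol: the two values count as about the same. On the bottom line, in electronic energy in the gas phase, the change from B3LYP-D3(BJ)/def2-SVP to ωB97X-D/def2-TZVP//B3LYP-D3(BJ)/def2-SVP moves the barrier, counted from the reactant at its lowest located minimum, by 0.5 kcal/mol: the two values count as about the same.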